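`Clc1cccc(C(c2cccc(Cl)c2)[S@H+:1][SiH2-:5])c1`

A: On the left, S1 carries a formal plus charge and three partners: H1, Si5 and a carbon that bears two meta-chlorophenyl rings. Si5 carries a formal minus charge and two hydrogens of its own.

B: And the step as drawn?

A: It is `Clc1cccc(C(c2cccc(Cl)c2)[S@H+:1][SiH2-:5])c1>>Clc1cccc(C(c2cccc(Cl)c2)[S:1][SiH3:5])c1`.

B: Which bonds change in the drawing?

A: Si5-H1 forms and S1-H1 breaks. The right side shows neither formal charge.

A: The step drawn here, read from left to right, is a shift of a hydrogen from sulfur to silicon in the Lewis adduct of a silylene with a single thiol molecule, the second half of the insertion into the S-H bond, computed in the gas phase.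

B: How high is the barrier? Which kind of energy do we quote, and counted from where?

A: Convention first: energies are given in electronic energy at ωB97M-V/def2-TZVP//B3LYP-D3(BJ)/def2-SVP in the gas phase and a barrier is counted from the reactant at its lowest located minimum, unless something else is named. On that footing, the calculation gives a barrier of 19.0 kcal/mol at ωB97M-V/def2-TZVP//B3LYP-D3(BJ)/def2-SVP in the gas phase, in electronic energy, above the reactant at its lowest located minimum.

B: What happens once zero-point energy enters?

A: Next comes a barrier of 16.5 kcal/mol at ωB97M-V/def2-TZVP//B3LYP-D3(BJ)/def2-SVP in the gas phase, in electronic energy with zero-point energy, above the reactant at its lowest located minimum.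

B: And enthalpy?

A: For that kind of energy we have a barrier of 16.4 kcal/mol at ωB97M-V/def2-TZVP//B3LYP-D3(BJ)/def2-SVP in the gas phase, in enthalpy, above the reactant at its lowest located minimum.

B: What exactly is the free energy of activation?

A: It is the thermally corrected cost of going from the reactant to the transition state at fixed temperature and pressure, for a chosen standard state.

B: What value does the step have?

A: With harmonic modes, the step has a barrier of 16.2 kcal/mol at ωB97M-V/def2-TZVP//B3LYP-D3(BJ)/def2-SVP in the gas phase, in free energy (harmonic, 1 atm), above the reactant at its lowest located minimum. Treating the low modes after Grimme, it has a barrier of 16.4 kcal/mol at ωB97M-V/def2-TZVP//B3LYP-D3(BJ)/def2-SVP in the gas phase, in free energy (low modes after Grimme, 1 atm), above the reactant at its lowest located minimum.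

B: And with the other standard state?

A: The harmonic treatment yields a barrier of 16.2 kcal/mol at ωB97M-V/def2-TZVP//B3LYP-D3(BJ)/def2-SVP in the gas phase, in free energy (harmonic, 1 M), above the reactant at its lowest located minimum. The treatment after Grimme yields a barrier of 16.4 kcal/mol at ωB97M-V/def2-TZVP//B3LYP-D3(BJ)/def2-SVP in the gas phase, in free energy (low modes after Grimme, 1 M), above the reactant at its lowest located minimum.

B: All of those start from the reactant at its lowest located minimum. What about the minimum where the path itself begins?

A: That is a starting point of its own. From there the computed path has a barrier of 17.9 kcal/mol at ωB97M-V/def2-TZVP//B3LYP-D3(BJ)/def2-SVP in the gas phase, in electronic energy, above the minimum at the reactant end of the path.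

B: Where does the step lead?

A: The step has a reaction energy of -45.3 kcal/mol at B3LYP-D3(BJ)/def2-SVP in the gas phase, in electronic energy, between the minima at the two ends of the path. It also has a reaction energy of -46.7 kcal/mol at ωB97M-V/def2-TZVP//B3LYP-D3(BJ)/def2-SVP in the gas phase, in electronic energy, between the minima at the two ends of the path.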